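The reaction as drawn is `CC(=O)[CH:6]=[N+:5]=[N-:4].CCC[C:7]#[N:9]>>CCC[C:7]1=[N:9][N:4]=[N:5][C@H:6]1C(C)=O`: an acetyl group sits on C6, the carbon end of the diazo unit, beside one hydrogen, and a propyl chain sits on C7, the carbon of the nitrile. As drawn, from left to right, this step is a 1,3-dipolar cycloaddition of a diazo compound to a nitrile. On the left side stand two separate molecules. The diazo compound `CC(=O)[CH:6]=[N+:5]=[N-:4]` is a chain of C6, N5 and N4, with a formal positive charge on the central atom N5 and a formal negative charge on the terminal atom N4. The nitrile `CCC[C:7]#[N:9]` has a triple bond between C7 and N9, and N9 is the terminal atom of that molecule. The right side is a single neutral molecule, `CCC[C:7]1=[N:9][N:4]=[N:5][C@H:6]1C(C)=O`, with a ring of five atoms in the sequence C6, C7, N9, N4, N5. Two bonds are new there: C6-C7 forms between the two carbons, and N4-N9 forms between the two terminal nitrogens. C6-N5 drops to a single bond. C7-N9, triple in the nitrile, is drawn double in the ring. In the product, C6 carries four different neighbours, namely hydrogen, the acetyl group, N5 and C7, and it is drawn with a defined configuration. C7 carries the propyl chain.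
Both levels are run on one set of geometries, from B3LYP-D3(BJ)/def2-SVP; the comparison is of electronic energies in the gas phase; each reaction energy is taken between the separate, relaxed molecules of the two sides. At B3LYP-D3(BJ)/def2-SVP this step's reaction energy is -3.7 kcal/mol; at B3LYP-D3(BJ)/def2-TZVP it is 1.7 kcal/mol: the reaction energy shifts by +5.4 kcal/mol; so the reaction energy changes sign with the level. Within the class, over 63 counted steps, shifts run from +3.6 kcal/mol to +6.5 kcal/mol in eight cases of ten, with a median of +4.6 kcal/mol; this step, one of those counted, lies inside that span. As to a further step of the class, the estimate of the reaction energy at B3LYP-D3(BJ)/def2-TZVP is the value at B3LYP-D3(BJ)/def2-SVP plus 4.6 kcal/mol, with a margin of 1.9 kcal/mol, as far as that span reaches from the median; such a margin covers the move from one level to the other and says nothing of the error left at the second. Applied to this step, the rule turns -3.7 kcal/mol into 0.9 kcal/mol (plus 4.6 kcal/mol), against 1.7 kcal/mol at B3LYP-D3(BJ)/def2-TZVP; the difference, 0.8 kcal/mol, is inside the margin. B3LYP-D3(BJ)/def2-TZVP puts this step's reaction energy too high: on the same geometries ωB97M-V/def2-TZVP gives -6.7 kcal/mol. In electronic energy the step is therefore downhill, not uphill.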